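`CC/[CH:8]=[CH:7]/C(=[OH+])/[CH:4]=[CH:3]/C`

The bonds to be made and broken lie among the labelled atoms C3, C4, C7 and C8 of the reaction `CC/[CH:8]=[CH:7]/C(=[OH+])/[CH:4]=[CH:3]/C>>CC[C@H:8]1[C@H:3](C)[CH+:4]C(O)=[CH:7]1`. The step drawn here, read from left to right, is a Nazarov cyclisation. The reactant is a single cation, an open chain of eight carbon atoms built around a protonated ketone. The oxygen atom bears one hydrogen atom and the formal positive charge, and it is doubly bonded to an unlabelled carbonyl carbon. That carbon carries two alkenyl arms. In one arm, C4 is joined to the carbonyl carbon and doubly bonded to C3, and C3 bears a methyl group and one hydrogen atom. In the other arm, C7 is joined to the carbonyl carbon and doubly bonded to C8, and C8 bears an ethyl group and one hydrogen atom. Both double bonds are drawn trans. C3 and C8 are the outer ends of the two arms; three atoms, C4, the carbonyl carbon and C7, stand between them, and the two ends share no bond in the reactant. One bond forms: C3-C8 closes between those ends. C3-C4 drops to a single bond, and C7-C8 drops to a single bond. Nothing leaves or joins the molecule, so reactant and product are isomers. The product contains an all-carbon ring of five atoms. In that ring, C3 keeps its methyl group and C8 its ethyl group, and each of these two atoms is drawn as a stereocentre with one hydrogen atom. The former carbonyl carbon now bears a hydroxyl group and a double bond to C7, and the formal positive charge stands on C4, which bears one hydrogen atom. B3LYP-D3(BJ)/def2-SVP, gas phase, for energies, geometries and harmonic frequencies alike; in this class one molecule passes through the saddle point, and both barriers count from the reactant at its lowest located minimum. Vibrations keep half a quantum each even at absolute zero: the zero-point energy; its change on the way to the saddle point goes into the barrier. In electronic energy 26.2 kcal/mol, with zero-point energy 25.4 kcal/mol: this reaction's correction comes to -0.8 kcal/mol. 133 reactions counted for the class: a median correction of -0.8 kcal/mol, four in five between -1.0 kcal/mol and -0.5 kcal/mol. A margin of 0.3 kcal/mol around the electronic barrier less 0.8 kcal/mol took in at least four in five of these reactions: keep it for a further reaction. For this reaction the median correction gives 25.4 kcal/mol, the computed barrier 25.4 kcal/mol: a gap of 0.0 kcal/mol, inside the margin.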